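In `C[C:5](=[O:8])[CH:6]=[C:1]=[O:4]` a methyl group and the doubly bonded oxygen O8 sit on C5. C5 is joined to the carbon C6, which bears one hydrogen, and C6 is double-bonded to C1, which is in turn double-bonded to O4. In `CC[C:10]#[CH:9]` the triple bond runs between C9 and C10: C9 carries a hydrogen atom and C10 carries the ethyl group. O8 and C1 stand at the two ends of the chain of O8, C5, C6 and C1, and the two alkyne carbons bridge these ends. Both products, `CC[c:10]1[cH:9][o:8][c:5](C)[cH:6][c:1]1=[O:4]` and `CC[c:10]1[cH:9][c:1](=[O:4])[cH:6][c:5](C)[o:8]1`, are six-membered rings with one ring oxygen. O4 stays outside the ring, as the carbonyl oxygen on C1.

The fork lies in which alkyne carbon meets which end of the chain. On the path named substituted carbon at ketene carbon, `C[C:5](=[O:8])[CH:6]=[C:1]=[O:4].CC[C:10]#[CH:9]>>CC[c:10]1[c:1](=[O:4])[cH:6][c:5](C)[o:8][cH:9]1`, the new bonds are O8-C9 and C1-C10. On the path named substituted carbon at acyl oxygen, `C[C:5](=[O:8])[CH:6]=[C:1]=[O:4].CC[C:10]#[CH:9]>>CC[c:10]1[o:8][c:5](C)[cH:6][c:1](=[O:4])[cH:9]1`, the new bonds are O8-C10 and C1-C9. The atoms of the chain are the same in both, and the two alkyne carbons swap places. The two rings differ in one point: the ethyl group stands next to C1 in one and next to O8 in the other.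

The forecaster reasoned that C1 would be the electrophilic end of the chain and O8 its nucleophilic end. It reasoned that the ethyl group would make the terminal carbon C9 the nucleophilic carbon of the alkyne. It thought that positive charge would then settle on C10, where the ethyl group could stabilize it. The forecaster expected that pairing C1 with C9 and O8 with C10 would suit this polarization. The forecaster thought that the terminal carbon would also give C1 the freer approach. The rival orientation should reverse both effects, with C1 bonding to the less nucleophilic C10 and positive character left on C9. The forecaster expected that the substituted carbon at acyl oxygen path would have the lower barrier. A figure for the gap between the two barriers was guessed as well.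

The level is ωB97M-V/def2-TZVP//B3LYP-D3(BJ)/def2-SVP in the gas phase and the energies are given in electronic energy, unless something else is named; a barrier is counted from the separated molecules. The blind forecast that the substituted carbon at acyl oxygen path would have the lower barrier holds: the barrier in electronic energy above the separated molecules at ωB97M-V/def2-TZVP//B3LYP-D3(BJ)/def2-SVP in the gas phase on the substituted carbon at ketene carbon path, 24.0 kcal/mol, is higher than that on the substituted carbon at acyl oxygen path, 20.1 kcal/mol. As for the size of the separation, the blind forecast of 3.0 kcal/mol for the gap by which the substituted carbon at acyl oxygen path would lie below the other, both barriers taken in electronic energy above the separated molecules at ωB97M-V/def2-TZVP//B3LYP-D3(BJ)/def2-SVP in the gas phase, came out 0.9 kcal/mol too small, which counts as a hit. The substituted carbon at acyl oxygen path is favoured over the substituted carbon at ketene carbon path, of the paths computed, and the barrier in electronic energy above the separated molecules at ωB97M-V/def2-TZVP//B3LYP-D3(BJ)/def2-SVP in the gas phase of the substituted carbon at acyl oxygen path lies 3.9 kcal/mol below that of the substituted carbon at ketene carbon path.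

Next comes the geometry of the two saddle points. One saddle point has 2.20 Å for O8-C9 and 2.12 Å for C1-C10 at the transition state of the substituted carbon at ketene carbon path. The other has 2.31 Å for O8-C10 and 2.02 Å for C1-C9 at the transition state of the substituted carbon at acyl oxygen path. How far these bonds have come needs a measure: the bond orders are of Wiberg's kind, in the IAO basis, at B3LYP-D3(BJ)/def2-SVP. The mean share of their change in bond order that the two forming bonds have made at the transition state of the substituted carbon at ketene carbon path, 24%, and that at the transition state of the substituted carbon at acyl oxygen path, 23%, are about the same. The transition state is early in both paths.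

The balance between the two forming bonds is a separate question. The synchronicity at the transition state of the substituted carbon at acyl oxygen path, 0.53, is smaller than that at the transition state of the substituted carbon at ketene carbon path, 0.73, and at the transition state of the substituted carbon at acyl oxygen path, C1-C9 is further along than O8-C10.

The two rings offer a further comparison. The reaction energy in electronic energy between the separate, relaxed molecules of the two sides at ωB97M-V/def2-TZVP//B3LYP-D3(BJ)/def2-SVP in the gas phase on the substituted carbon at acyl oxygen path, -58.8 kcal/mol, is lower than that on the substituted carbon at ketene carbon path, -56.9 kcal/mol.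

The barriers can also be read at the level used for the geometries. The barrier in electronic energy above the separated molecules at B3LYP-D3(BJ)/def2-SVP in the gas phase on the substituted carbon at acyl oxygen path, 12.2 kcal/mol, is lower than that on the substituted carbon at ketene carbon path, 15.5 kcal/mol.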